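Look at what has to happen in `C[C:3](=[CH2:1])[CH2:2][O:5][S@:6](C)=O>>C[C:3]([CH2:1][S@@:6](C)(=O)=[O:5])=[CH2:2]`: C1-S6 has to be made, and C2-O5 has to be broken. The step drawn here, read from left to right, is a [2,3] rearrangement of an allyl sulfinate to an allyl sulfone.

What can you read off the drawing? On the left, C2 carries O5, O5 is bonded to S6, and S6 holds a methyl group and a second oxygen. C1 is a methylene end, joined to C3 by a double bond, and C3 also bears a methyl group. On the right, S6 is bonded to C1 and holds two doubly bonded oxygens. In the same step, C1-C3 drops to a single bond, C3-C2 rises to a double bond, and O5-S6 rises to a double bond. At the transition state the reacting atoms form a ring of five atoms.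

So what do you want to know? How high is the barrier of this one saddle point? Is that a single number? How far does it move when you change the level of theory, and what does a solvent do to it? And where does the step end up?

You need a convention before any energy. Barriers are counted from the reactant at its lowest located minimum; unless something else is named they are given in electronic energy, in the gas phase, at ωB97M-V/def2-TZVP//B3LYP-D3(BJ)/def2-SVP. How high is it, then? The step has a barrier in electronic energy above the reactant at its lowest located minimum at ωB97M-V/def2-TZVP//B3LYP-D3(BJ)/def2-SVP in the gas phase that comes to 38.1 kcal/mol.

Now keep the same geometries and change only the level that supplies the energy. The barrier in electronic energy above the reactant at its lowest located minimum in the gas phase, always with the saddle point and the minima on both sides as optimised at B3LYP-D3(BJ)/def2-SVP, comes to 37.4 kcal/mol at B3LYP-D3(BJ)/def2-SVP, 43.1 kcal/mol at M06-2X/6-311+G(d,p), 32.2 kcal/mol at PBE0-D3(BJ)/def2-TZVP and 38.1 kcal/mol at ωB97M-V/def2-TZVP. Next, measure from the level that made the geometries, and take two of the others. Set against B3LYP-D3(BJ)/def2-SVP, M06-2X/6-311+G(d,p)//B3LYP-D3(BJ)/def2-SVP raises the barrier, counted from the reactant at its lowest located minimum, by 5.7 kcal/mol, both in electronic energy in the gas phase. Set against B3LYP-D3(BJ)/def2-SVP, PBE0-D3(BJ)/def2-TZVP//B3LYP-D3(BJ)/def2-SVP lowers the barrier, counted from the reactant at its lowest located minimum, by 5.2 kcal/mol, both in electronic energy in the gas phase.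

One last change: the calculation surrounds the molecule with a solvent, two solvents in all, each through two continuum models. What does that do to the barrier? Begin with the pair for one solvent. Going from the gas phase to a conductor-like polarizable continuum model of acetonitrile at B3LYP-D3(BJ)/def2-SVP, in electronic energy, lowers the barrier, counted from the reactant at its lowest located minimum, by 3.0 kcal/mol. Going from the gas phase to the SMD (solvation model based on density) continuum model of acetonitrile at B3LYP-D3(BJ)/def2-SVP, in electronic energy, lowers the barrier, counted from the reactant at its lowest located minimum, by 2.5 kcal/mol. Now take the pair for the other solvent. Going from the gas phase to a conductor-like polarizable continuum model of toluene at B3LYP-D3(BJ)/def2-SVP, in electronic energy, lowers the barrier, counted from the reactant at its lowest located minimum, by 1.6 kcal/mol. Going from the gas phase to the SMD (solvation model based on density) continuum model of toluene at B3LYP-D3(BJ)/def2-SVP, in electronic energy, lowers the barrier, counted from the reactant at its lowest located minimum, by 1.2 kcal/mol.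

That leaves the far end of the path. Where does the step lead? The path shows a 4.3 kcal/mol reaction energy in electronic energy between the minima at the two ends of the path at B3LYP-D3(BJ)/def2-SVP in the gas phase. The step has a -10.5 kcal/mol reaction energy in electronic energy between the minima at the two ends of the path at ωB97M-V/def2-TZVP//B3LYP-D3(BJ)/def2-SVP in the gas phase.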